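`C/[N:7]=[N+:6](\C)[N-:9]C.C[Se][CH:5]=[CH2:4]`

At the saddle point of this step the reacting atoms N7, N6, N9, C5 and C4 form a ring of five, exo with the methylseleno group as reference group, and the reaction as drawn is `C/[N:7]=[N+:6](\C)[N-:9]C.C[Se][CH:5]=[CH2:4]>>C[Se][C@H:5]1[N:9](C)[N:6](C)[N:7](C)[CH2:4]1`. As drawn, from left to right, this step is a 1,3-dipolar cycloaddition of an azimine to an alkene. The azimine `C/[N:7]=[N+:6](\C)[N-:9]C` is an open chain of three nitrogen atoms, each bearing a methyl group: N7 is joined by a double bond to N6, which carries the formal positive charge, and N9, joined to N6 by a single bond, carries the formal negative charge. The alkene `C[Se][CH:5]=[CH2:4]` has a double bond between C4 and C5; C4 is a methylene end, and C5 bears one hydrogen and the methylseleno group, attached through selenium. Two bonds form between the molecules: N7-C4 at one end of the chain and N9-C5 at the other. N7-N6 drops to a single bond, and C4-C5 drops to a single bond. In the product `C[Se][C@@H:5]1[CH2:4][N:7](C)[N:6](C)[N:9]1C` the new ring carries no formal charge: each nitrogen has three single bonds, and C5 is a stereocentre bearing N9, C4, hydrogen and selenium. One level throughout, B3LYP-D3(BJ)/def2-SVP, gas phase, geometries and harmonic frequencies included; in this class two molecules meet at the saddle point; each barrier is taken from the separated molecules. The energy that vibrations keep at absolute zero, the zero-point energy, differs between starting point and saddle point: that difference is added to the electronic barrier. In electronic energy the barrier is 19.2 kcal/mol, with zero-point energy 20.1 kcal/mol: this step's correction comes to +0.9 kcal/mol. Over 198 counted steps of the class: a median correction of +1.6 kcal/mol, +1.2 kcal/mol to +2.0 kcal/mol for four in five; this step's correction lies under that range. With only the electronic barrier of a further step in hand: add 1.6 kcal/mol, keep 0.4 kcal/mol as margin; at least four of five counted steps lay inside. Here: 19.2 kcal/mol plus 1.6 kcal/mol makes 20.8 kcal/mol, against 20.1 kcal/mol computed: 0.7 kcal/mol apart, outside the margin.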